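`C=CC[N+:2](=[CH2:6])[O-:3].CO/[CH:8]=[CH:4]/C#N`

Five atoms make up the ring in which the bonds change: C6, N2 and O3 from one molecule, C4 and C8 from the other. The step as drawn is `C=CC[N+:2](=[CH2:6])[O-:3].CO/[CH:8]=[CH:4]/C#N>>C=CC[N:2]1[CH2:6][C@@H:4](C#N)[C@H:8](OC)[O:3]1`. As drawn, from left to right, this step is a 1,3-dipolar cycloaddition of a nitrone to an alkene.

Which bonds change? Two bonds form, C6-C4 and O3-C8, and the ring closes. C6-N2 drops to a single bond, and C4-C8 drops to a single bond. The cyano group stands on C4, the methoxy group on C8, and the transition state in question is the endo one, named by the cyano group. How high is this saddle point, in which kind of energy, and counted from where?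

The height needs a convention. Unless something else is named, barriers are counted from the separated molecules and given in electronic energy, in the gas phase, at ωB97M-V/def2-TZVP//B3LYP-D3(BJ)/def2-SVP. On that convention the step has a 5.9 kcal/mol barrier at ωB97M-V/def2-TZVP//B3LYP-D3(BJ)/def2-SVP in the gas phase, in electronic energy, above the separated molecules.

What does zero-point energy do to this figure? With that term the step has a 7.3 kcal/mol barrier at ωB97M-V/def2-TZVP//B3LYP-D3(BJ)/def2-SVP in the gas phase, in electronic energy with zero-point energy, above the separated molecules. At B3LYP-D3(BJ)/def2-SVP in the gas phase, electronic energy with zero-point energy in place of electronic energy raises the barrier, counted from the separated molecules, by 1.4 kcal/mol.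

And enthalpy? The same saddle point stands at a 6.6 kcal/mol barrier at ωB97M-V/def2-TZVP//B3LYP-D3(BJ)/def2-SVP in the gas phase, in enthalpy, above the separated molecules. At B3LYP-D3(BJ)/def2-SVP in the gas phase, enthalpy in place of electronic energy moves the barrier, counted from the separated molecules, by 0.7 kcal/mol: the two values count as about the same.

Where does free energy place it? The calculation arrives at a 20.7 kcal/mol barrier at ωB97M-V/def2-TZVP//B3LYP-D3(BJ)/def2-SVP in the gas phase, in free energy (harmonic, 1 atm), above the separated molecules. At B3LYP-D3(BJ)/def2-SVP in the gas phase, free energy (harmonic, 1 atm) in place of electronic energy raises the barrier, counted from the separated molecules, by 14.8 kcal/mol. The low modes are the next thing to settle, and their treatment brings a 21.0 kcal/mol barrier at ωB97M-V/def2-TZVP//B3LYP-D3(BJ)/def2-SVP in the gas phase, in free energy (low modes after Grimme, 1 atm), above the separated molecules.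

Which standard state applies? A standard state fixes the concentration or pressure to which a free energy refers, and for dissolved molecules it is a fixed molar concentration. The harmonic treatment then comes to an 18.8 kcal/mol barrier at ωB97M-V/def2-TZVP//B3LYP-D3(BJ)/def2-SVP in the gas phase, in free energy (harmonic, 1 M), above the separated molecules. The treatment after Grimme comes to a 19.1 kcal/mol barrier at ωB97M-V/def2-TZVP//B3LYP-D3(BJ)/def2-SVP in the gas phase, in free energy (low modes after Grimme, 1 M), above the separated molecules.

So far the separated molecules have served as the zero. What happens when the count opens at the complex that the two partners form? From there the step has a 15.1 kcal/mol barrier at ωB97M-V/def2-TZVP//B3LYP-D3(BJ)/def2-SVP in the gas phase, in electronic energy, above the complex of the two partners. The same zero carries a 17.5 kcal/mol barrier at ωB97M-V/def2-TZVP//B3LYP-D3(BJ)/def2-SVP in the gas phase, in free energy (low modes after Grimme, 1 M), above the complex of the two partners. Counted from the complex of the two partners the barrier in electronic energy at B3LYP-D3(BJ)/def2-SVP in the gas phase is 12.2 kcal/mol higher than counted from the separated molecules. Keep basis-set superposition in mind: with a double-zeta basis, partners that sit close use each other's basis functions, so the complex and the saddle point both come out a few kcal/mol too low relative to the separated molecules.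

Where does the step lead? The path has a reaction energy of -17.6 kcal/mol at B3LYP-D3(BJ)/def2-SVP in the gas phase, in electronic energy, between the minima at the two ends of the path. The step has a reaction energy of -26.0 kcal/mol at ωB97M-V/def2-TZVP//B3LYP-D3(BJ)/def2-SVP in the gas phase, in electronic energy, between the minima at the two ends of the path.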